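Let us begin with what the forecaster could see and what it could not. It had the two drawn structures, the list of bonds that change, and the question asked of it. It had no number from any calculation. You have the same view for the moment, so look at the reactant `[H]/N=[CH:8]\[NH:1]/[C:6](C)=[CH:4]/O` and the product `[H]/N=[CH:8]\[C@H:4](O)/[C:6](C)=[N:1]/[H]`.

What do the drawings say? In the reactant N1 is bonded to both C8 and C6, and C6 is double-bonded to C4, the carbon that bears the hydroxyl group. In the product C8 sits on C4. So C4-C8 forms and N1-C8 breaks. N1-C6 rises to a double bond, and C6-C4 drops to a single bond. The reacting atoms N1, C6, C4 and C8 make a ring of four atoms at the transition state.

How did the forecaster reason toward its numbers? The forecaster pictured a cyclic shift with the forming and the breaking bond both partly present. It reasoned that the lone pair on N1 would stiffen N1-C8, so that stretching this bond should be the costly part of the barrier. The forecaster thought that the hydroxyl and methyl groups would help the carbon-carbon bond to develop. It expected the forming bond to be the longer of the two at the transition state. The forecaster judged that the product should lie somewhat below the reactant, and it concluded that the transition state would be central.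

Now you may turn to the calculation.

The saddle point and the energies are the RGD1 data set's: electronic energies at B3LYP-D3/TZVP in the gas phase, each side as the set optimised it. The set assigned the saddle point to this reaction with a trained classifier and reports no path followed from it at a DFT level. Bond orders (Wiberg, IAO basis) and IAO charges are ours, at B3LYP-D3(BJ)/def2-SVP on the set's geometries.

What does the geometry look like at the saddle point? The calculation gives lengths of 1.95 Å for C4-C8 and 1.55 Å for N1-C8 at the transition state. The bond orders there are a bond order of 0.47 for C4-C8 and a bond order of 0.82 for N1-C8. How far has each bond come? On the shares: C4-C8 has made 48% of its change in bond order, and N1-C8 has made 29% of its change in bond order. For the pair: on average the two forming and breaking bonds stand at 38% of their change in bond order. The two bonds that change only in order show a bond order of 1.52 for N1-C6 and a bond order of 1.17 for C6-C4.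

How high is the climb? The calculation gives a barrier of 63.8 kcal/mol above the reactant. Between the two sides it finds a reaction energy that comes to -3.9 kcal/mol. For the way back you have a 67.7 kcal/mol reverse barrier above the product.

Now go through the items one at a time. On the forming bond: the blind forecast of 2.25 Å for C4-C8 at the transition state is 0.30 Å longer than the calculated value. On the breaking bond: the forecast of 1.85 Å for N1-C8 is 0.30 Å longer than the calculated value. On the position of the saddle point: the blind forecast that the transition state would be central does not hold: the transition state is early. On the height: the blind forecast of 31.0 kcal/mol for the barrier lies 32.8 kcal/mol under the calculated value.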